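`FC(F)(F)[C:6]([O:5][CH2:9][C:7](Cc1ccccc1)=[CH2:4])=[NH:2]`

N2-C4 is the bond that forms in `FC(F)(F)[C:6]([O:5][CH2:9][C:7](Cc1ccccc1)=[CH2:4])=[NH:2]>>FC(F)(F)[C:6](=[O:5])[NH:2][CH2:4][C:7](Cc1ccccc1)=[CH2:9]`. O5-C9 is the bond that breaks. The step drawn here, read from left to right, is a [3,3]-sigmatropic rearrangement of an allylic imidate to an amide (the Overman type).

In the reactant, C6 is the imidate carbon. It bears a trifluoromethyl group, a single bond to O5 and a double bond to N2, and N2 carries one hydrogen. O5 is bonded to C9, a methylene carbon, and C9 is bonded to C7. C7 is the inner carbon of the alkene: it bears a benzyl group, and its double bond runs to C4, a terminal methylene carbon. N2 and C4 stand at the two ends of this chain of six atoms, with no bond between them in the reactant.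

The rest of the change lies in the bonds between those two ends. C6-O5 rises to a double bond and N2-C6 drops to a single bond. C9-C7 rises to a double bond and C7-C4 drops to a single bond. What is new in the product is an amide group, in which N2 bears its hydrogen, C6 and C4, and C6 bears O5 as a carbonyl oxygen, and an alkene whose terminal methylene carbon is C9. At the saddle point, N2, C6, O5, C9, C7 and C4 form a ring of six atoms, in a chair shape.

In this class one molecule passes through the saddle point; its barriers here are measured from the reactant at its lowest located minimum, at B3LYP-D3(BJ)/def2-SVP, gas phase, on that level's own geometries and harmonic frequencies. To the electronic barrier is added the change in zero-point energy, the energy that a molecule's vibrations keep even at absolute zero. This step's barrier is 34.3 kcal/mol in electronic energy and 32.6 kcal/mol with zero-point energy: a correction of -1.7 kcal/mol. In the 226 steps counted for this class the median correction is -1.2 kcal/mol, four in five from -1.7 kcal/mol to -0.9 kcal/mol; this step's correction lies at the lower end of that range. An estimate for a further step of the class: its electronic barrier with 1.2 kcal/mol taken off, give or take 0.5 kcal/mol; at least four counted steps in five bear that out. Here: 34.3 kcal/mol less 1.2 kcal/mol leaves 33.1 kcal/mol, against 32.6 kcal/mol computed: 0.5 kcal/mol apart, inside the margin.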